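Student: When somebody quotes the barrier for this hydrogen shift, which number do they mean?

Tutor: Start with the structures. The reactant `CC(C)C[C:6](=[CH2:3])/[CH:7]=[CH:8]\[CH3:2]` is a conjugated diene. C6 carries the isobutyl group and the terminal methylene carbon C3. C8 carries the methyl carbon C2, and H2 is one of the hydrogens on C2. In the product `CC(C)C/[C:6]([CH3:3])=[CH:7]/[CH:8]=[CH2:2]` that hydrogen sits on C3. H2-C2 breaks and H2-C3 forms. C2-C8 rises to a double bond and C7-C6 rises to a double bond. C8-C7 drops to a single bond and C6-C3 drops to a single bond. The isobutyl group stays on C6 throughout.

A forecaster who saw only these structures thought about the climb as follows. The forecaster reasoned that the methyl group already lies on the same side as the diene. It reasoned that the isobutyl group would do nothing much electronically. The barrier was expected to be that of an ordinary, unactivated shift of this type in an open chain, since a carbon-hydrogen bond should have to be partly broken within a constrained cycle. For the reaction energy the forecaster counted substituents on the double bonds. The forecaster judged that the count stays the same on both sides. It reasoned that the trisubstituted double bond of the product should be worth something extra, so the product side was expected to lie below the reactant side.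

Now a convention is needed: unless something else is named, an energy here is an electronic energy at ωB97M-V/def2-TZVP on geometries from B3LYP-D3(BJ)/def2-SVP in the gas phase, and a barrier is counted from the reactant at its lowest located minimum. For the saddle point the calculation finds a barrier of 35.8 kcal/mol in electronic energy above the reactant at its lowest located minimum at ωB97M-V/def2-TZVP//B3LYP-D3(BJ)/def2-SVP in the gas phase. On that height, the blind forecast of 34.0 kcal/mol for the barrier in electronic energy above the reactant at its lowest located minimum at ωB97M-V/def2-TZVP//B3LYP-D3(BJ)/def2-SVP in the gas phase came out 1.8 kcal/mol too low, which counts as a hit. The two sides are separated by a reaction energy of -3.9 kcal/mol in electronic energy between the separate, relaxed molecules of the two sides at ωB97M-V/def2-TZVP//B3LYP-D3(BJ)/def2-SVP in the gas phase. The blind forecast of -2.5 kcal/mol for the reaction energy in electronic energy between the separate, relaxed molecules of the two sides at ωB97M-V/def2-TZVP//B3LYP-D3(BJ)/def2-SVP in the gas phase came out 1.4 kcal/mol too high, which counts as a hit.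

That bare electronic number is only the starting quotation. With the vibrations in their ground levels, going from electronic energy to electronic energy with zero-point energy at B3LYP-D3(BJ)/def2-SVP in the gas phase lowers the barrier, counted from the reactant at its lowest located minimum, by 2.8 kcal/mol. With thermal terms added, the same saddle point shows a barrier of 32.2 kcal/mol in enthalpy above the reactant at its lowest located minimum at ωB97M-V/def2-TZVP//B3LYP-D3(BJ)/def2-SVP in the gas phase. The free energy of activation is the difference in free energy between the saddle point and the reactant, and it is the quantity that enters a rate expression. In its harmonic form the result is a barrier of 33.9 kcal/mol in free energy (harmonic, 1 atm) above the reactant at its lowest located minimum at ωB97M-V/def2-TZVP//B3LYP-D3(BJ)/def2-SVP in the gas phase. Treating the low modes differently, going from electronic energy to free energy (low modes after Grimme, 1 atm) at B3LYP-D3(BJ)/def2-SVP in the gas phase lowers the barrier, counted from the reactant at its lowest located minimum, by 2.1 kcal/mol. Changing the standard state as well leaves a barrier of 33.7 kcal/mol in free energy (low modes after Grimme, 1 M) above the reactant at its lowest located minimum at ωB97M-V/def2-TZVP//B3LYP-D3(BJ)/def2-SVP in the gas phase.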